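The bonds at stake can be read from `COC[C@H:3]([CH:7]=[CH2:5])[O:8][C:1]#[N:9]>>COC/[CH:3]=[CH:7]/[CH2:5][N:9]=[C:1]=[O:8]`: N9-C5 has to be made and O8-C3 has to be broken. The step drawn here, read from left to right, is a [3,3]-sigmatropic rearrangement of an allylic cyanate or thiocyanate to an isocyanate or isothiocyanate. The reactant is an allylic cyanate, with a cyano group made of C1 and N9 attached to O8. O8 sits on C3, a stereocentre that also carries one hydrogen, a methoxymethyl group and a vinyl group made of C7 and C5, with C5 as its methylene end. The product is an open-chain allylic isocyanate: N9 sits on the methylene carbon C5, and O8 is the end atom of the isocyanate group, bound to C1 alone. C1-O8 rises to a double bond, and N9-C1, triple in the reactant, is a double bond in the product. C7-C5 drops to a single bond. C3-C7 rises to a double bond, drawn trans, and C3 is an alkene carbon in the product. Each reaction energy is taken between the reactant and the product, each at its lowest located minimum; both levels are run on one set of geometries, from B3LYP-D3(BJ)/def2-SVP; all energies are electronic energies in the gas phase. This step's reaction energy is -30.4 kcal/mol at B3LYP-D3(BJ)/def2-SVP and -25.9 kcal/mol at ωB97M-V/def2-TZVP: the reaction energy shifts by +4.5 kcal/mol. For this class (378 counted steps), the shift has its median at +5.6 kcal/mol; +2.3 kcal/mol to +8.8 kcal/mol holds eight of ten; this step, one of those counted, lies inside that span. For a further step of this class, its reaction energy at B3LYP-D3(BJ)/def2-SVP plus 5.6 kcal/mol stands for the one at ωB97M-V/def2-TZVP, usually to within 3.3 kcal/mol, that span's farthest reach from its median; the margin tells how well the one level can stand in for the other in this class, not how accurate either is. Applied to this step, the rule turns -30.4 kcal/mol into -24.8 kcal/mol (plus 5.6 kcal/mol); the calculation at ωB97M-V/def2-TZVP has -25.9 kcal/mol; 1.1 kcal/mol apart, inside the margin.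

How often such an estimate holds was counted on some computed cases of the class; for further cases it may hold less often.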